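A: Start with the drawing, `C=[C:7]([CH2:3][N:1]=O)[CH2:8]O`. C7 is the substituted carbon of a terminal alkene. It carries two methylene arms: C3, which bears the nitroso nitrogen N1, and C8, which bears a hydroxyl group.

B: And the products?

A: `O=[N:1][CH2:8]O` and `C=[C:7]=[CH2:3]`. The nitroso group ends up on the hydroxymethyl carbon, and the three remaining carbons stay as one chain. Read bond by bond: C8-N1 forms, C8-C7 breaks, C3-N1 breaks. C3-C7 rises to a double bond, so C7 is doubly bonded on both sides.

B: So N1, C3, C7 and C8 are the reacting atoms. What ring do they make at the transition state?

A: A ring of four atoms. N1 has to reach across from C3 to C8.

B: What would someone say who had only these drawings?

A: The forecaster reasoned that a four-membered array of this kind is awkward. It reasoned that two single bonds must give way while a new one closes across the ring. It also argued that the terminal methylene on C7 would have to twist as the cumulated chain develops. From that and the loss of a carbon-carbon single bond, the climb was expected to exceed ordinary pericyclic values.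

B: And the sequence?

A: The forecaster thought the nitroso group is weakly attached to carbon, so the bond from C3 to nitrogen should stretch first. Only afterwards would N1 reach C8 while the hydroxymethyl carbon comes off C7. The forecaster pictured two recognisable stages through one transition state: detachment of the nitroso group, then carbon-carbon cleavage with transfer of nitrogen. The saddle point was expected to sit late.

B: Then let us walk the path. Conventions, please.

A: For the energies, unless something else is named, an energy here is an electronic energy at B3LYP-D3(BJ)/def2-SVP in the gas phase, and a barrier is counted from the minimum at the reactant end of the path. For the electronic quantities, the charges are IAO charges and the bond orders are of Wiberg's kind, in the IAO basis.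

B: Where do the three bonds of the ring stand at the start of the stretch?

A: Look at the distance across the ring from N1 to C8 and at the two bonds that must go: 1% into the stretch of the path in which the bonds change, the electronic energy at B3LYP-D3(BJ)/def2-SVP in the gas phase stands at 26.5 kcal/mol above the minimum at the reactant end of the path; C8-N1 is 2.35 Å long (bond order 0.03), C8-C7 is 1.74 Å long (0.90), C3-N1 is 1.51 Å long (0.95).

B: Now the top. Where does it lie on that stretch?

A: In the calculation, the transition state comes at 45% of the stretch of the path in which the bonds change. Regarding its position: the blind forecast that the transition state would be late does not hold: judged by how far the bond changes have come, the transition state is central.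

B: How high is it?

A: The path's summit corresponds to a barrier in electronic energy above the minimum at the reactant end of the path at B3LYP-D3(BJ)/def2-SVP in the gas phase that comes to 75.1 kcal/mol. A single-point energy on the same geometries yields a barrier in electronic energy above the minimum at the reactant end of the path at ωB97M-V/def2-TZVP//B3LYP-D3(BJ)/def2-SVP in the gas phase that comes to 84.4 kcal/mol.

B: And the estimate made from the drawings alone?

A: The blind forecast of 55.0 kcal/mol for the barrier in electronic energy above the minimum at the reactant end of the path at B3LYP-D3(BJ)/def2-SVP in the gas phase lies 20.1 kcal/mol under the calculated value.

B: Next I want the two bonds to nitrogen. How are they placed on the stretch?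

A: For the new one, C8-N1 reaches half of its change at 45% of the stretch of the path in which the bonds change. For the old one, C3-N1 reaches half of its change at 68% of that stretch.

B: Which settles the sequence.

A: Turning to that sequence: the blind forecast that C3-N1 would change before C8-N1 along the path does not hold: along the path C8-N1 changes before C3-N1.

B: What about the carbon-carbon bond against the old bond to nitrogen?

A: The computed path has it this way: along the path C8-C7 changes before C3-N1. So the forecaster's guess that C3-N1 would give way before C8-C7 does not hold either.

B: Does the profile show separate phases?

A: As to the form of the path, the blind forecast that the path would run in two stages does not hold: the path has a single stage.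

B: Finish at the product end. What remains of the ring there?

A: Look again at the same three bonds, now with nitrogen sitting on the hydroxymethyl carbon: 99% into the stretch of the path in which the bonds change, the electronic energy at B3LYP-D3(BJ)/def2-SVP in the gas phase stands at 44.0 kcal/mol above the minimum at the reactant end of the path; C8-N1 is 1.52 Å long (bond order 0.93), C8-C7 is 2.95 Å long (0.00), C3-N1 is 2.22 Å long (0.14).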